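What the forecaster could see was the pair of drawn structures, the list of bonds that change, and the level and medium of the calculation; what it could not see was any energy, any distance or any bond order. The reactant is `N[C:2]12C3[CH:6]1C1[CH:7]3[C:5]12N`, a cage of six carbons in which every carbon has three carbon neighbours, with the two amino groups on the adjacent atoms C2 and C5. The product is `N[C:2]1=[C:5](N)C2[CH:6]3C1[CH:7]23`. Reading one drawing against the other, C2-C6 breaks, C5-C7 breaks, and C6-C7 forms. C2-C5 rises to a double bond, and both amino groups end up on that double bond.

The forecaster reasoned that the reactant cage stores much more energy than the product skeleton, and that the step should therefore release a great deal of energy. On that ground it expected a transition state that comes before the midpoint of the change. The forecaster argued that C2 and C5 would take on radical-like or cation-like character as the two cage bonds stretch, and that the nitrogen lone pairs would donate into just these centres. That donation should, in the forecaster's view, bring the barrier down. The forecaster also thought, mistakenly, that a rearrangement of this type would be formally forbidden as a simple pericyclic shift, when orbital symmetry in fact allows it, and argued from that premise that a barrier should remain in spite of the energy release. The forecaster assumed a twofold symmetry that relates C2 to C5 and C6 to C7, and it reasoned that the two breaking bonds would stretch alike, to one common length. For a transition state of the kind it pictured, the stretch beyond an ordinary single bond was expected to be limited.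

The calculated geometry comes first. In the optimised cage the two bonds in question start from a C2-C6 distance of 1.52 Å at the reactant end of the path and a C5-C7 distance of 1.52 Å. At the saddle point, where the reacting atoms form a ring of four atoms, the calculation finds a C2-C6 distance of 2.13 Å at the transition state. On this bond, the forecast of 2.05 Å for C2-C6 was 0.08 Å too short, which counts as a hit. Its partner across the cage shows a C5-C7 distance of 1.88 Å. The forecast of 2.05 Å for C5-C7 was 0.17 Å too long. C5-C7 at the transition state, 1.88 Å, is shorter than C2-C6, 2.13 Å. The bond that is to close has a C6-C7 distance of 2.16 Å at the transition state, against a C6-C7 distance of 1.45 Å at the product end of the path.

How far has each bond come at this point? For what follows, bond orders are Wiberg bond orders in the IAO basis and charges are IAO charges, at B3LYP-D3(BJ)/def2-SVP. By that count, C2-C6 has made 54% of its change in bond order at the transition state, and C5-C7 has made 40% of its change in bond order. For the closing bond, C6-C7 has made 23% of its change in bond order. Over the set, on average the three forming and breaking bonds stand at 39% of their change in bond order. Regarding the place of the saddle point on the path, the blind forecast that the transition state would be early holds: the transition state is early. The saddle point is further characterised by a synchronicity of 0.79 at the transition state and by a single imaginary frequency of 508i cm-1. Within that mode, of the stretching of the three forming and breaking bonds in the imaginary mode, C5-C7 makes up 75%. The computed path itself has a simple form: the path runs in one stage.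

The energies remain, and a convention is needed for them: energies are given in electronic energy at ωB97M-V/def2-TZVP//B3LYP-D3(BJ)/def2-SVP in the gas phase, unless something else is named, and a barrier is counted from the minimum at the reactant end of the path. From one end of the path to the other, the calculation yields a reaction energy in electronic energy between the minima at the two ends of the path at ωB97M-V/def2-TZVP//B3LYP-D3(BJ)/def2-SVP in the gas phase that comes to -35.1 kcal/mol. For the climb, two other levels are available on the same geometries. One of them gives a barrier of 34.6 kcal/mol in electronic energy above the minimum at the reactant end of the path at B3LYP-D3(BJ)/def2-SVP in the gas phase. The other gives a barrier of 43.2 kcal/mol in electronic energy above the minimum at the reactant end of the path at M06-2X/def2-TZVP//B3LYP-D3(BJ)/def2-SVP in the gas phase. At the reference level, the cage faces a barrier of 40.8 kcal/mol in electronic energy above the minimum at the reactant end of the path at ωB97M-V/def2-TZVP//B3LYP-D3(BJ)/def2-SVP in the gas phase. Set against this value, the blind forecast of 29.0 kcal/mol for the barrier in electronic energy above the minimum at the reactant end of the path at ωB97M-V/def2-TZVP//B3LYP-D3(BJ)/def2-SVP in the gas phase was 11.8 kcal/mol too low.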